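`C[C:4]1(C)[O:1][CH:9]=[C:6]1c1cccc(F)c1>>C[C:4](C)=[C:6](c1cccc(F)c1)[CH:9]=[O:1]`

`CCC(=O)[C:6]1=[CH:9][O:1][C:4]1(C)C>>CCC(=O)[C:6]([CH:9]=[O:1])=[C:4](C)C`

As drawn, from left to right, either reaction is a four-electron ring opening of a 2H-oxete.

Same in both members: the core. Each reactant is a four-membered ring of one oxygen and three carbons, with one carbon-carbon double bond in the ring. O1 is joined to C9 and C4. C9 carries a hydrogen and is double-bonded to C6. C4 carries two methyl groups and is joined to C6. One bond breaks, O1-C4, and none is drawn forming between atoms that were apart. In the same step, O1-C9 rises to a double bond, C6-C4 rises to a double bond, and C9-C6 drops to a single bond.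

The one thing changed is the group on C6. In the 3-fluorophenyl member it is a benzene ring bonded to C6 through a ring carbon, with fluorine meta to that carbon. In the propanoyl member it is an acyl group bonded to C6 through its carbonyl carbon, with an ethyl chain on the other side of that carbon. C6 is neither end of the breaking bond: it sits next to C4, which loses its bond to O1. Each product is open-chain: C9 and O1 make an aldehyde, and C6 and C4 make an alkene with both methyl groups on C4. C6 keeps the aryl ring in the 3-fluorophenyl member and the ketone group in the propanoyl member.

For either member a barrier is the height above the reactant at its lowest located minimum; which barrier is the lower is said only for gaps over 1.0 kcal/mol; electronic energy and the gas phase apply to every barrier here; the geometries come from B3LYP-D3(BJ)/def2-SVP for both levels.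

The 3-fluorophenyl member's barrier stands at 30.5 kcal/mol and the propanoyl member's at 26.1 kcal/mol at M06-2X/def2-TZVP, a gap of 4.4 kcal/mol with the propanoyl member as the lower.

For the 3-fluorophenyl member the barrier at ωB97M-V/def2-TZVP is 28.0 kcal/mol, for the propanoyl member it is 23.5 kcal/mol, a gap of 4.5 kcal/mol with the propanoyl member as the lower.

From M06-2X/def2-TZVP to ωB97M-V/def2-TZVP the 3-fluorophenyl member's barrier moves by -2.5 kcal/mol and the propanoyl member's by -2.6 kcal/mol; the propanoyl member's barrier less the 3-fluorophenyl member's makes a gap of -4.4 kcal/mol before the change and of -4.5 kcal/mol after, a move of 0.1 kcal/mol.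

Across 368 counted pairs of 264 reactions in this class, 2.6 kcal/mol is the median size of a barrier's move and 0.2 kcal/mol that of a gap's; eight of ten gaps move by 0.4 kcal/mol or less; among the 296 pairs with a called gap at M06-2X/def2-TZVP the order is the same at ωB97M-V/def2-TZVP for 288, the other way round for none and too close to call for 8; this pair is among those counted.

Should a further pair of this class come up, the gap at ωB97M-V/def2-TZVP is estimated as the gap at M06-2X/def2-TZVP, plus or minus 0.4 kcal/mol in eight cases of ten; a barrier by itself moves by 2.6 kcal/mol in the median, at least twice as far as a gap (0.2 kcal/mol); how true either level is lies outside these numbers.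

The gap of this pair moves by 0.1 kcal/mol, which lies within the 0.4 kcal/mol that covers eight cases of ten; the order of the two holds, with the propanoyl member the lower at M06-2X/def2-TZVP as at ωB97M-V/def2-TZVP.

How often such an estimate holds was counted on some computed cases of the class; for further cases it may hold less often.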